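`F[C@@H:9]([CH2:4][CH:2]=[CH2:5])[C:1](F)=[CH2:6]`

Let us start with what the drawing gives us. C9 carries one fluorine and one hydrogen, and C1 right next to it carries the second fluorine. C1 is double-bonded to the methylene end C6. On its other side C9 is joined to C4, a methylene group, and C4 is joined to C2, which is double-bonded to the methylene end C5. So C4-C9 is the single bond that stands between the two double-bond units. We write the step out as drawn: `F[C@@H:9]([CH2:4][CH:2]=[CH2:5])[C:1](F)=[CH2:6]>>F/[CH:9]=[C:1](\F)[CH2:6][CH2:5][CH:2]=[CH2:4]`. As drawn, from left to right, this step is a Cope rearrangement.

In this step C5-C6 forms and C4-C9 breaks. C2-C4 rises to a double bond and C9-C1 rises to a double bond, while C5-C2 and C1-C6 each drop to a single bond. The product has both fluorines on the new double bond, one on C9 and one on C1.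

From these structures alone, what should we look for? The forecaster reasoned that the fluorine on C9 would weaken C4-C9, so C4-C9 should change before C5-C6. The forecaster pictured a transition state with C4-C9 already stretched and C5-C6 still long. The forecaster expected the fluorine-bearing alkene of the product to make the step exothermic, and it reasoned that this would place the transition state early. The forecaster expected the boat form to add to the barrier, and it thought that the fluorines would take some of that back. The forecaster also expected one transition state with no intermediate, so the path should run in a single stage.

Now we walk the path. What follows is electronic energy at B3LYP-D3(BJ)/def2-SVP in the gas phase, with each barrier counted from the minimum at the reactant end of the path, wherever nothing else is named. Alongside that, by bond order is meant the Wiberg bond order in the IAO basis. Our eyes go to C5-C6 and C4-C9: once 26% of the stretch of the path in which the bonds change lies behind, the electronic energy at B3LYP-D3(BJ)/def2-SVP in the gas phase has come to 31.7 kcal/mol above the minimum at the reactant end of the path; C5-C6 measures 2.39 Å (bond order 0.13), C4-C9 measures 1.86 Å (0.76).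

Where does the transition state lie? The transition state is reached at 53% of the stretch of the path in which the bonds change. The blind forecast that the transition state would be early does not hold: at the transition state the two forming and breaking bonds stand, on average, at 52% of their change in bond order; under 40% counts as early and over 60% as late, so it is central; the per cent of the stretch measures something else, the place on the way.

And how do C4-C9 and C5-C6 go along the path? C4-C9 is half changed at 47% of the stretch of the path in which the bonds change, and C5-C6 is half changed at 56% of that stretch. The blind forecast that C4-C9 would change before C5-C6 along the path has the numbers leaning in its favour: they put C4-C9 ahead, though not by enough on every measure for a firm call. As for the form of the path, the forecast that the path would run in one stage holds: along the path the bonds change in one stage.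

How high is the pass? The calculation gives a 47.5 kcal/mol barrier in electronic energy above the minimum at the reactant end of the path at ωB97M-V/def2-TZVP//B3LYP-D3(BJ)/def2-SVP in the gas phase. Beside it stands a 41.3 kcal/mol barrier in electronic energy above the minimum at the reactant end of the path at B3LYP-D3(BJ)/def2-SVP in the gas phase. The blind forecast of 38.0 kcal/mol for the barrier in electronic energy above the minimum at the reactant end of the path at B3LYP-D3(BJ)/def2-SVP in the gas phase lies 3.3 kcal/mol under the calculated value.

We come back to C5-C6 and C4-C9 once more on the far side of the pass: once 99% of the stretch of the path in which the bonds change lies behind, the electronic energy at B3LYP-D3(BJ)/def2-SVP in the gas phase has come to 20.8 kcal/mol above the minimum at the reactant end of the path; C5-C6 measures 1.64 Å (bond order 0.92), C4-C9 measures 2.58 Å (0.04). The path goes on beyond the point at 99% of that stretch: the energy there is still 18.1 kcal/mol above the minimum at the product end of the path. Between the two ends we have a reaction energy that comes to 2.7 kcal/mol in electronic energy between the minima at the two ends of the path at B3LYP-D3(BJ)/def2-SVP in the gas phase. At this level and between these minima, the blind forecast that the step would be exothermic does not hold. The transition state computed for this step is a boat.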